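Student: How high is the barrier for `C[C:1]([CH:3]=[CH2:8])=[CH2:9].N#C[C:6](C#N)=[CH2:7]>>C[C:1]1=[CH:3][CH2:8][C:6](C#N)(C#N)[CH2:7][CH2:9]1`, and what does its transition state look like?

Tutor: Let us begin where a forecaster began, with only the structures and no calculation at hand. The forecaster judged the molecule with the two cyano groups to be a strongly electron-poor partner. It reasoned that C6 would be the substituted, electron-poor end of that molecule and that C7 would be the bare terminus, but it was mistaken about the polarity: the cyano groups make C7 the electron-poor end. The methyl group on C1 was thought to polarize the other molecule. That polarization was taken to make C8 the nucleophilic end, which is probably mistaken, since a methyl group on C1 should give that role to C9. The forecaster reasoned that such a pairing would lower the barrier, and it inferred a figure from that. The same polarization was thought to make the two new bonds unequal at the transition state. From its mistaken picture of the polarity, the forecaster argued that the bond between C8 and C6 would gain the most from charge transfer. Then it reasoned that the bond to the bare methylene end would form first. It concluded that C9-C7 should be the shorter bond and that C8-C6 should be the longer one. The forecaster pictured both distances as still well short of a final single bond, and it inferred an early transition state.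

Now read the drawing itself, slowly. The step drawn here, read from left to right, is a Diels-Alder reaction. Partner A is `[CH2:8]=[CH:3][C:1](=[CH2:9])C`, which bears C1, C3, C8 and C9, and partner B is `[CH2:7]=[C:6](C#N)C#N`, which bears C6 and C7. In partner A, C1 carries the methyl group and is double-bonded to C9, while C3 is double-bonded to C8. C1 and C3 are joined by a single bond. In partner B, C6 carries both cyano groups and is double-bonded to C7. Two bonds form, C8-C6 and C9-C7, and they close a six-membered ring made of C1, C3, C8, C6, C7 and C9. C8-C3, C1-C9 and C6-C7 each drop to a single bond, and C3-C1 rises to a double bond. So the product keeps its methyl group on C1 and both cyano groups on C6.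

With that picture in mind, we can put numbers on the two new bonds. Take C8-C6. Its destination is C8-C6 at 1.57 Å at the product end of the path. The optimised saddle point has C8-C6 at 2.75 Å at the transition state. The forecast of 2.55 Å for C8-C6 turned out 0.20 Å too short. Now C9-C7, with C9-C7 at 1.54 Å at the product end of the path as its destination. The same saddle point shows C9-C7 at 1.99 Å at the transition state. The forecast of 2.15 Å for C9-C7 turned out 0.16 Å too long. Side by side, C9-C7 at the transition state, 1.99 Å, is shorter than C8-C6, 2.75 Å.

Lengths are one yardstick, and bond orders are another. For those, one convention applies: by bond order is meant the Wiberg bond order in the IAO basis, by charge the IAO charge, at B3LYP-D3(BJ)/def2-SVP. The computed structure has a C8-C6 bond order of 0.15 at the transition state and a C9-C7 bond order of 0.51. The same structure shows a C8-C3 bond order of 1.67, a C1-C9 bond order of 1.40 and a C6-C7 bond order of 1.35. The central bond of partner A shows a C3-C1 bond order of 1.27. Measured against the two ends of the path, C8-C6 has made 15% of its change in bond order, and C9-C7 has made 49% of its change in bond order. On average the two forming bonds stand at 32% of their change in bond order. The calculation also assigns a synchronicity of 0.47 at the transition state. As for the place of the saddle point along the path, the blind forecast that the transition state would be early holds: this is an early transition state. The path has a single stage, and along the path C9-C7 changes before C8-C6.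

Now we can turn from geometry to energy. The level is ωB97M-V/def2-TZVP//B3LYP-D3(BJ)/def2-SVP in the gas phase, the energies are given in electronic energy and a barrier is counted from the separated molecules, unless something else is named. Each partner has to be deformed to reach the saddle point. The electronic distortion energy of partner B at B3LYP-D3(BJ)/def2-SVP in the gas phase, 10.5 kcal/mol, is smaller than that of partner A, 15.8 kcal/mol. Set against that distortion is an electronic interaction energy of -20.6 kcal/mol between the two distorted partners at the transition state at B3LYP-D3(BJ)/def2-SVP in the gas phase.

The frontier orbitals come next. Partner A has the HOMO of partner A at -6.4 eV at B3LYP-D3(BJ)/def2-SVP and the LUMO of partner A at -0.7 eV at B3LYP-D3(BJ)/def2-SVP. Partner B has the HOMO of partner B at -8.6 eV at B3LYP-D3(BJ)/def2-SVP and the LUMO of partner B at -3.0 eV at B3LYP-D3(BJ)/def2-SVP. Across the pair, the gap from the HOMO of partner B to the LUMO of partner A at B3LYP-D3(BJ)/def2-SVP, 7.9 eV, is larger than the gap from the HOMO of partner A to the LUMO of partner B at B3LYP-D3(BJ)/def2-SVP, 3.4 eV.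

For the step as a whole, the calculation has a -48.8 kcal/mol reaction energy at ωB97M-V/def2-TZVP//B3LYP-D3(BJ)/def2-SVP in the gas phase, in electronic energy, between the separate, relaxed molecules of the two sides. That leaves the height you asked about. Level after level on the same structures (the saddle point and the minima on both sides, from B3LYP-D3(BJ)/def2-SVP), the barrier in electronic energy above the separated molecules in the gas phase reads 5.7 kcal/mol at B3LYP-D3(BJ)/def2-SVP, 10.2 kcal/mol at ωB97X-D/6-311+G(d,p), 9.0 kcal/mol at ωB97X-D/def2-SVP, 11.7 kcal/mol at ωB97X-D/def2-TZVP and 12.7 kcal/mol at ωB97M-V/def2-TZVP. The blind forecast of 14.0 kcal/mol for the barrier in electronic energy above the separated molecules at ωB97M-V/def2-TZVP//B3LYP-D3(BJ)/def2-SVP in the gas phase turned out 1.3 kcal/mol too high, which counts as a hit.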